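`Fc1cc(F)cc([C:6]#[N+:9][S-:7])c1.FC(F)(F)[C:2]#[CH:8]`

One position varies here: the group on C6. Five groups are tried on it: 3,5-difluorophenyl, trifluoromethyl, pentafluorophenyl, tert-butyl and methyl. Everything else stays put. The partner is always `C#CC(F)(F)F`. I write out one member to have the atoms in front of me: `Fc1cc(F)cc([C:6]#[N+:9][S-:7])c1.FC(F)(F)[C:2]#[CH:8]>>Fc1cc(F)cc(-[c:6]2[n:9][s:7][cH:8][c:2]2C(F)(F)F)c1`.

I start with what all five share. C6-C2 forms. S7-C8 forms. That makes two new bonds, and both belong to the same step. The new ring runs through C6, N9, S7, C8 and C2. C6-N9 and C2-C8 are drawn as triple bonds at the start and as ring bonds at the end. As drawn, each product is a five-membered ring with sulfur and nitrogen side by side. That much is fixed.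

Now the place of the group. The nitrile sulfide is a chain of C6, N9 and S7, with a formal plus on N9 and a formal minus on S7. The varied group sits directly on C6, a reacting atom, and C6 is two bonds from S7. On the alkyne, C2 bears the trifluoromethyl group and C8 bears hydrogen. In every product the varied group stands on the ring carbon next to the one that bears that trifluoromethyl group.

I sort the five by what is joined to C6. Two put a benzene ring carbon there: `Fc1cc(F)cc(C#[N+][S-])c1` and `Fc1c(F)c(F)c(C#[N+][S-])c(F)c1F`. Three put a saturated carbon there: `FC(F)(F)C#[N+][S-]`, `CC(C)(C)C#[N+][S-]` and `CC#[N+][S-]`. A second cut runs through fluorine. The 3,5-difluorophenyl, pentafluorophenyl and trifluoromethyl groups carry it, and the tert-butyl and methyl groups carry none. In the pentafluorophenyl group, fluorine stands on both ring carbons beside the point of attachment. In the 3,5-difluorophenyl group, those two carbons bear hydrogen.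

So I have my questions. How high is each barrier? What changes from member to member along with it?

I need the convention for the energies. Barriers are counted from the separated molecules; unless something else is named they are given in electronic energy, in the gas phase, at ωB97M-V/def2-TZVP//B3LYP-D3(BJ)/def2-SVP.

I begin with one aryl group and one saturated group. Side by side, the barrier in electronic energy above the separated molecules at ωB97M-V/def2-TZVP//B3LYP-D3(BJ)/def2-SVP in the gas phase for the 3,5-difluorophenyl member, 6.6 kcal/mol, and that for the trifluoromethyl member, 5.7 kcal/mol, are about the same. Next come the two groups with no fluorine: the barrier in electronic energy above the separated molecules at ωB97M-V/def2-TZVP//B3LYP-D3(BJ)/def2-SVP in the gas phase for the tert-butyl member, 7.9 kcal/mol, is higher than that for the methyl member, 5.8 kcal/mol. The pentafluorophenyl group remains, and the calculation gives it a barrier for the pentafluorophenyl member of 5.0 kcal/mol in electronic energy above the separated molecules at ωB97M-V/def2-TZVP//B3LYP-D3(BJ)/def2-SVP in the gas phase. Across the five I have a range of 2.9 kcal/mol between the lowest and the highest value of the barrier in electronic energy above the separated molecules at ωB97M-V/def2-TZVP//B3LYP-D3(BJ)/def2-SVP in the gas phase in the series.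

Now I go to the transition state. Where on the path does it stand, and what do its bonds look like? One note on the terms comes here: the bond orders are of Wiberg's kind, in the IAO basis and the charges are IAO charges, at B3LYP-D3(BJ)/def2-SVP. As for the position, the transition state is early in all five members.

I take one quantity at a time, and the new carbon-carbon bond comes up now. How long is it? In rising order of the length of C6-C2 at the transition state: the pentafluorophenyl member, 2.40 Å, and the trifluoromethyl member, 2.40 Å, and the methyl member, 2.41 Å, and the 3,5-difluorophenyl member, 2.42 Å, about the same; the tert-butyl member, 2.52 Å. Then the new sulfur-carbon bond. How long is that one? In rising order of the length of S7-C8 at the transition state: the tert-butyl member, 2.56 Å; the 3,5-difluorophenyl member, 2.62 Å, and the pentafluorophenyl member, 2.64 Å, and the methyl member, 2.65 Å, about the same; the trifluoromethyl member, 2.75 Å. What about the balance of the two new bonds in the trifluoromethyl member? At the transition state of the trifluoromethyl member, S7-C8 and C6-C2 are about equally far along.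

Next, a charge. C6 bears the varied group, and I want its value in each member. In rising order of the charge on C6 at the transition state: the trifluoromethyl member, 0.02 e; the 3,5-difluorophenyl member, 0.12 e, and the pentafluorophenyl member, 0.12 e, and the tert-butyl member, 0.12 e, and the methyl member, 0.14 e, about the same.

I leave the transition state and compare the two ends of the reaction. In rising order of the reaction energy in electronic energy between the separate, relaxed molecules of the two sides at ωB97M-V/def2-TZVP//B3LYP-D3(BJ)/def2-SVP in the gas phase: the trifluoromethyl member, -101.9 kcal/mol; the pentafluorophenyl member, -95.2 kcal/mol; the 3,5-difluorophenyl member, -93.1 kcal/mol, and the methyl member, -92.8 kcal/mol, about the same; the tert-butyl member, -88.9 kcal/mol.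

Does the reaction energy go along with the barrier here?

Among the five members, in every pair that differs in both, the lower barrier in electronic energy above the separated molecules at ωB97M-V/def2-TZVP//B3LYP-D3(BJ)/def2-SVP in the gas phase goes with the lower reaction energy between the separate, relaxed molecules of the two sides.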